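Which groups sit on or next to the reacting atoms? In the reaction as drawn, `O[C:3](O)=[NH:2].C[CH:9]=[CH2:8]>>C[CH:9]1[C:3](O)(O)[NH:2][CH2:8]1`, two hydroxyl groups sit on C3, and a methyl group sits on C9.

A carbon-carbon bond forms, a carbon-nitrogen bond forms, a carbon-carbon double bond becomes a single bond and a carbon-nitrogen double bond becomes a single bond: this pattern the step shares with the other members of its class, steps that start from two molecules, all from a public data set, all recomputed alike. The class takes in which changing bonds share an atom and leaves out all else in a structure; in size the members go up to 10 non-hydrogen atoms.

What are the two molecules? One is propene, whose double bond joins C9 to C8; C9 carries one hydrogen beside its methyl group, and C8 is a methylene end with two hydrogens. The other has a single carbon, C3, bonded to two oxygens and doubly bonded to N2, and N2 carries one hydrogen.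

Which atoms join? C3 meets C9, the carbon with the methyl group, and N2 meets C8, the methylene end. C9-C3 forms and C8-N2 forms, while C9-C8 drops to a single bond and C3-N2 drops to a single bond. At the saddle point the reacting atoms form a ring of four atoms.

What is new in the product? A ring of C9, C3, N2 and C8 closes. C3 now bears both hydroxyl groups, N2 its hydrogen as a ring amine nitrogen, C9 the methyl group and one hydrogen, and C8 two hydrogens.

Gas phase, electronic energies, barriers from the separated molecules; the geometries come from B3LYP-D3(BJ)/def2-SVP.

The barrier of this step: 63.0 kcal/mol at B3LYP-D3(BJ)/def2-SVP; 67.1 kcal/mol at ωB97M-V/def2-TZVP; the move, +4.1 kcal/mol. The class's own record, 85 steps computed alike: a median move of +2.7 kcal/mol, eight of ten from +1.2 kcal/mol to +4.6 kcal/mol: this step lies inside that span. For a next step computed alike expect the barrier at ωB97M-V/def2-TZVP within 1.9 kcal/mol of its barrier at B3LYP-D3(BJ)/def2-SVP plus the class's median: of the steps counted, eight of ten or more bear that out. With nothing added this step's barriers at B3LYP-D3(BJ)/def2-SVP and at ωB97M-V/def2-TZVP lie 4.1 kcal/mol apart; with the median added the sum reads 65.7 kcal/mol and misses by 1.4 kcal/mol: within the allowance. The 85 steps counted include this step.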